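`O=[C:6]1[CH2:4][C@:5](c2ccccc2)(C2CC2)[O:7]1`

A: C5 carries a phenyl ring and a cyclopropyl group. Its ring neighbours are the methylene C4 and the oxygen O7, and C6 is the carbonyl carbon bonded to both C4 and O7. The ring as drawn has four members.

B: And the step as drawn?

A: Here it is: `O=[C:6]1[CH2:4][C@:5](c2ccccc2)(C2CC2)[O:7]1>>O=[C:6]=[O:7].c1ccc([C:5](C2CC2)=[CH2:4])cc1`. C4-C6 and C5-O7 break, while C4-C5 and O7-C6 each rise to a double bond.

A: As drawn, from left to right, this step is a loss of carbon dioxide from a beta-lactone ([2+2] cycloreversion to an alkene).

B: What would one expect from the structures alone?

A: The forecaster reasoned that C5-O7 would stretch first and leave positive charge on C5. It expected the phenyl ring and the cyclopropyl group to stabilize that charge. That help should lower the barrier against a four-membered lactone without them.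

B: And the energy of the whole step?

A: The forecaster thought that the opened ring and the two strong double bonds of carbon dioxide would outweigh the two sigma bonds lost. The reaction should then run downhill.

B: How high is the saddle point?

A: Unless something else is named, an energy here is an electronic energy at ωB97M-V/def2-TZVP on geometries from B3LYP-D3(BJ)/def2-SVP in the gas phase, and a barrier is counted from the reactant at its lowest located minimum. On that count the calculation arrives at a barrier in electronic energy above the reactant at its lowest located minimum at ωB97M-V/def2-TZVP//B3LYP-D3(BJ)/def2-SVP in the gas phase that comes to 35.1 kcal/mol. The blind forecast of 31.0 kcal/mol for the barrier in electronic energy above the reactant at its lowest located minimum at ωB97M-V/def2-TZVP//B3LYP-D3(BJ)/def2-SVP in the gas phase lies 4.1 kcal/mol under the calculated value.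

B: That is the bare electronic energy. What comes next?

A: Zero-point energy is the vibrational energy that a molecule keeps even in its lowest vibrational level. With that term the step has a barrier in electronic energy with zero-point energy above the reactant at its lowest located minimum at ωB97M-V/def2-TZVP//B3LYP-D3(BJ)/def2-SVP in the gas phase that comes to 33.1 kcal/mol.

B: And enthalpy?

A: The step shows a barrier in enthalpy above the reactant at its lowest located minimum at ωB97M-V/def2-TZVP//B3LYP-D3(BJ)/def2-SVP in the gas phase that comes to 33.4 kcal/mol.

B: Free energy?

A: The harmonic treatment gives a barrier in free energy (harmonic, 1 atm) above the reactant at its lowest located minimum at ωB97M-V/def2-TZVP//B3LYP-D3(BJ)/def2-SVP in the gas phase that comes to 32.6 kcal/mol. The other standard state brings a barrier in free energy (harmonic, 1 M) above the reactant at its lowest located minimum at ωB97M-V/def2-TZVP//B3LYP-D3(BJ)/def2-SVP in the gas phase that comes to 32.6 kcal/mol.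

B: And the low modes?

A: Their treatment brings a barrier in free energy (low modes after Grimme, 1 atm) above the reactant at its lowest located minimum at ωB97M-V/def2-TZVP//B3LYP-D3(BJ)/def2-SVP in the gas phase that comes to 32.7 kcal/mol. The other standard state there brings a barrier in free energy (low modes after Grimme, 1 M) above the reactant at its lowest located minimum at ωB97M-V/def2-TZVP//B3LYP-D3(BJ)/def2-SVP in the gas phase that comes to 32.7 kcal/mol.

B: Where else can the count start?

A: At the reactant end of the path. That zero yields a barrier in electronic energy above the minimum at the reactant end of the path at ωB97M-V/def2-TZVP//B3LYP-D3(BJ)/def2-SVP in the gas phase that comes to 34.2 kcal/mol.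

B: Where does the step lead?

A: The path ends with a -13.0 kcal/mol reaction energy in electronic energy between the minima at the two ends of the path at B3LYP-D3(BJ)/def2-SVP in the gas phase. The calculation also has a -9.9 kcal/mol reaction energy in electronic energy between the minima at the two ends of the path at ωB97M-V/def2-TZVP//B3LYP-D3(BJ)/def2-SVP in the gas phase. Next comes a -6.7 kcal/mol reaction energy in electronic energy between the separate, relaxed molecules of the two sides at ωB97M-V/def2-TZVP//B3LYP-D3(BJ)/def2-SVP in the gas phase. The blind forecast of -17.0 kcal/mol for the reaction energy in electronic energy between the separate, relaxed molecules of the two sides at ωB97M-V/def2-TZVP//B3LYP-D3(BJ)/def2-SVP in the gas phase lies 10.3 kcal/mol under the calculated value.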